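A: Take `CC(C)(C)[C@@:3]1(C(F)(F)F)[CH2:8][C:5](=O)[O:2]1>>CC(C)(C)[C:3](C(F)(F)F)=[O:2].O=[C:5]=[CH2:8]`. Two bonds have to be broken, C8-C3 and O2-C5, and no bond has to be made between atoms that were apart.

B: What do the other two ring bonds do?

A: C8-C5 rises to a double bond, and C3-O2 rises to a double bond. Four atoms stand in the ring as drawn, in the sequence O2, C3, C8, C5, and the two bonds that are lost share no atom.

B: What hangs on those ring atoms?

A: C3 carries the tert-butyl group and the trifluoromethyl group besides its two ring bonds, so it has no hydrogen and is the stereocentre of the lactone. C8 is a plain methylene carbon. C5 is the carbonyl carbon, joined to the ring oxygen O2 and bearing an oxygen of its own outside the ring.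

B: And where does each atom end up?

A: One fragment takes C3 and O2: a ketone, `CC(C)(C)C(=O)C(F)(F)F`, whose carbonyl carbon bears the tert-butyl and trifluoromethyl groups. The other takes C5 and C8 along with the oxygen outside the ring: ketene, `C=C=O`.

B: Does the stereocentre at C3 survive in the ketone?

A: In the ketone C3 has a double bond to O2 and two substituents, and neither fragment has a stereocentre.

B: Read in reverse, what does the drawing describe?

A: It joins the carbonyl group of the ketone to the carbon-carbon double bond of ketene, and that closes the four-membered ring. Neither side of the reaction bears a formal charge.

B: Then every ring atom is involved, with four bonds changing in one step. How high is the barrier?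

A: Energies are electronic, at B3LYP-D3(BJ)/def2-SVP; the barrier is counted from the minimum at the reactant end of the path; each number in a solvent rests on single points at the gas-phase geometries and is set against the gas phase; 0.5 kcal/mol or less counts as about the same. For this cleavage of the ring the calculation finds a barrier of 54.6 kcal/mol in the gas phase.

B: Acetonitrile raises the barrier by 1.5 kcal/mol in the conductor-like model and raises it by 2.0 kcal/mol in SMD.

A: Toluene raises the barrier by 0.8 kcal/mol in the conductor-like model and raises it by 1.1 kcal/mol in SMD.

B: Of the two solvents in the conductor-like model, acetonitrile gives the higher barrier, by 0.7 kcal/mol.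

A: The charges are IAO charges.

B: The labelled atoms are O2, C3, C5 and C8 as drawn: C8-C3 and O2-C5 break, and C8-C5 and C3-O2 rise to double bonds.

A: Signs aside, the labelled atoms bear 0.34 e more charge at the transition state than at the reactant end of the path. Take 100 steps computed alike whose labelled atoms bear over 0.10 e more charge, signs aside, at the transition state: acetonitrile in the conductor-like model lowers the barrier in 71 of them, leaves it about the same in 20 and raises it in 9; this step is among the 9 with the higher barrier; in SMD acetonitrile raises this step's barrier.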